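The bonds to be made and broken can be read from the reaction as drawn, `[H]/[N:8]=[NH+:7]\[N-:3]C.[H]/N=[CH:1]\[NH:5]C>>[H]/N=[CH:1]\[NH:8][NH:7][N:3](C)[NH:5]C`: N3-N5 forms, N8-C1 forms, and N5-C1 breaks. N7-N8 drops to a single bond in the same step. The first molecule is a chain of three nitrogens with a methyl group on N3, a negative formal charge on N3 and a positive one on N7. Its partner carries C1 between N5, which bears another methyl group, and a nitrogen double-bonded to C1. In the product neither formal charge remains, and the three-nitrogen chain stands between C1 and N5, joined to C1 through N8 and to N5 through N3. At the saddle point the reacting atoms form a ring of five atoms.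

That saddle point and the minima on both sides were optimised at B3LYP-D3(BJ)/def2-SVP; M06-2X/def2-TZVP and ωB97M-V/def2-TZVP enter as single points on those geometries. This discussion concerns one saddle point at these three levels. Two questions are open. What does going from the geometry's own level to each single-point level do to the barrier? And how high does the barrier stand at each of the three?

What follows is electronic energy at B3LYP-D3(BJ)/def2-SVP in the gas phase wherever nothing else is named, with each barrier counted from the separated molecules. Of the two single-point levels, the first to take up is M06-2X/def2-TZVP. Set against B3LYP-D3(BJ)/def2-SVP, M06-2X/def2-TZVP//B3LYP-D3(BJ)/def2-SVP raises the barrier, counted from the separated molecules, by 3.9 kcal/mol, both in electronic energy in the gas phase. The other single-point level receives the same treatment: set against B3LYP-D3(BJ)/def2-SVP, ωB97M-V/def2-TZVP//B3LYP-D3(BJ)/def2-SVP raises the barrier, counted from the separated molecules, by 3.1 kcal/mol, both in electronic energy in the gas phase.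

The barriers themselves remain to be stated, beginning from the geometry's own level and keeping the same order for the other two. On the geometries optimised at B3LYP-D3(BJ)/def2-SVP, the saddle point's and those of the minima on both sides, the barrier in electronic energy above the separated molecules in the gas phase comes to 58.1 kcal/mol at B3LYP-D3(BJ)/def2-SVP, 62.0 kcal/mol at M06-2X/def2-TZVP and 61.2 kcal/mol at ωB97M-V/def2-TZVP.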